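Two partners stand on the left of the drawing, and one ring stands on the right: `COC(OC)[C:2]#[N+:4][S-:1].C[C:6]#[C:9]C(F)(F)F>>COC(OC)[c:2]1[n:4][s:1][c:6](C)[c:9]1C(F)(F)F`. In the first partner, `COC([C:2]#[N+:4][S-:1])OC`, a chain of three atoms runs from C2 through N4 to S1. C2 is joined to N4 by a triple bond, N4 carries a formal positive charge, and S1 at the end of the chain carries a formal negative charge. C2 also bears a carbon that holds two methoxy groups and one hydrogen. In the second partner, `C[C:6]#[C:9]C(F)(F)F`, C6 and C9 are the two carbons of a triple bond. C6 bears a methyl group, and C9 bears a trifluoromethyl group.

As drawn, from left to right, this step is a 1,3-dipolar cycloaddition of a nitrile sulfide to an alkyne.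

The molecule on the right holds a five-membered ring. Its ring atoms are C2, N4, S1, C6 and C9. Two new bonds form, C2-C9 and S1-C6. The carbon with the two methoxy groups stays on C2, the methyl group stays on C6, and the trifluoromethyl group stays on C9. N4 and S1 stand side by side in the ring and carry no group. C2-N4 and C9-C6 are each drawn as a triple bond on the left and as a ring bond on the right. Progress along the way is read from lengths and bond orders: the bond orders are of Wiberg's kind, in the IAO basis.

What do the two pairs of atoms that the drawing joins, C2 with C9 and S1 with C6, look like near the start of the stretch? The level is B3LYP-D3(BJ)/def2-SVP in the gas phase and the energies are given in electronic energy, unless something else is named; a barrier is counted from the complex of the two partners. The calculation follows both distances and both bond orders. At 1% of the stretch of the path in which the bonds change the electronic energy at B3LYP-D3(BJ)/def2-SVP in the gas phase is 9.3 kcal/mol above the complex of the two partners, with C2-C9 at 2.69 Å (bond order 0.05), S1-C6 at 2.98 Å (0.08).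

How high is the pass between the two ends? In the calculation, the transition state stands behind a barrier in electronic energy above the complex of the two partners at B3LYP-D3(BJ)/def2-SVP in the gas phase that comes to 12.7 kcal/mol. Beside it stands a barrier in electronic energy above the complex of the two partners at ωB97M-V/def2-TZVP//B3LYP-D3(BJ)/def2-SVP in the gas phase that comes to 15.2 kcal/mol.

Where does this transition state lie? The transition state comes at 24% of the stretch of the path in which the bonds change. Judged by how far the bond changes have come, the transition state is early.

How many stages does the path have? The path has a single stage.

Do the two new bonds change together or one after the other? At the transition state, S1-C6 and C2-C9 are about equally far along. Each bond can also be followed on its own across the stretch. C2-C9 reaches half of its change at 49% of the stretch of the path in which the bonds change. S1-C6 reaches half of its change at 51% of that stretch.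

The place to look at next lies past the transition state, with the same two pairs of atoms in view. At 51% of the stretch of the path in which the bonds change the electronic energy at B3LYP-D3(BJ)/def2-SVP in the gas phase is 0.1 kcal/mol below the complex of the two partners, with C2-C9 at 1.95 Å (bond order 0.66), S1-C6 at 2.46 Å (0.60). The point at 51% of that stretch is not the path's end: its energy stands 75.1 kcal/mol above the minimum at the product end of the path. For the step as a whole, the calculation gives a reaction energy of -75.2 kcal/mol in electronic energy between the minima at the two ends of the path at B3LYP-D3(BJ)/def2-SVP in the gas phase. This step's reaction energy is better taken from ωB97M-V/def2-TZVP, which on the same geometries gives -83.3 kcal/mol.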